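Reading the groups off `C[Si](C)(C)O[C:6]1=[CH:1][CH2:7][N:3]=[N:2][C@H:4]1C>>C[Si](C)(C)O/[C:6](=[CH:4]\C)[CH:1]=[CH2:7].[N:2]#[N:3]`: C4 carries a methyl group and one hydrogen, and its ring neighbour C6 carries a trimethylsilyloxy group. C7 is a methylene carbon bonded to C1, and C1 carries one hydrogen. As drawn, from left to right, this step is a retro-Diels-Alder loss of dinitrogen from a 3,6-dihydropyridazine to a diene. The reactant `C[C@@H:4]1[N:2]=[N:3][CH2:7][CH:1]=[C:6]1O[Si](C)(C)C` has a six-membered ring of four carbons and two nitrogens, running C4, C6, C1, C7, N3, N2 and back to C4, with double bonds between C6 and C1 and between N2 and N3. C4-N2 breaks and C7-N3 breaks, which opens the ring and releases N2 and N3 as `[N:2]#[N:3]`. N3-N2 rises to a triple bond. C4-C6 rises to a double bond, C1-C7 rises to a double bond, and C6-C1 drops to a single bond. The carbon product is the open-chain diene `[CH2:7]=[CH:1]/[C:6](=[CH:4]/C)O[Si](C)(C)C`, with its silyloxy group on C6 and a terminal methylene at C7. No structure was relaxed in a solvent model: each such model acts on the gas-phase geometries as they are; each barrier stands above the reactant at its lowest located minimum; every barrier here is an electronic energy at B3LYP-D3(BJ)/def2-SVP. This step has a barrier of 10.7 kcal/mol in a conductor-like polarizable continuum model of acetonitrile and one of 11.1 kcal/mol in the SMD (solvation model based on density) continuum model of acetonitrile: a change of +0.4 kcal/mol. Taking the 345 counted steps of the class together, eight of ten shifts lie from +0.5 kcal/mol to +0.9 kcal/mol, around a median of +0.7 kcal/mol; this step, itself counted, lies below that span. For a further step that belongs to this class, the barrier in the conductor-like model of acetonitrile plus 0.7 kcal/mol serves as the estimate of the one in the SMD model of acetonitrile; that estimate has a margin of 0.2 kcal/mol, the farthest that the span runs from its median; the margin is as wide as the shift scatters in the class and says nothing of a model's accuracy. Taking this step as the case, 10.7 kcal/mol plus 0.7 kcal/mol is 11.4 kcal/mol; in the SMD model of acetonitrile the calculation finds 11.1 kcal/mol; the two lie 0.3 kcal/mol apart, outside the margin; had nothing been added, 0.4 kcal/mol would lie between the two.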